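`C[C@@]1(c2ccccc2)C[C@@H:3]2[C:1](=O)[O:7][C@H:2]1[CH:4]=[CH:8]2>>O=[C:1]=[O:7].C[C@@]1(c2ccccc2)C[CH:3]=[CH:8][CH:4]=[CH:2]1`

`CC1(C)C[C@H:3]2[C:1](=O)[O:7][C@@H:2]1[CH:4]=[CH:8]2>>O=[C:1]=[O:7].CC1(C)C[CH:3]=[CH:8][CH:4]=[CH:2]1`

The two reactions shown share their class: either one, taken from left to right as drawn, is a retro-Diels-Alder loss of carbon dioxide from the bicyclic adduct of a 2-pyrone and an alkene.

One swap separates the two: the phenyl member has a phenyl group where the methyl member has a methyl group. Left-hand side of each: one bicyclic lactone, with C2 and C3 as bridgeheads joined by three two-atom bridges. C1 and O7 make up the lactone bridge, C4 and C8 the alkene bridge, and an unlabelled quaternary carbon plus a methylene the third bridge. Right-hand side of each: two molecules, carbon dioxide, built from C1 and O7 and the carbonyl oxygen, and a six-membered ring carrying a diene.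

Bond changes, the same in both members. C3-C1 breaks and C2-O7 breaks. O7-C1 rises to a double bond. C3-C8 rises to a double bond, C4-C2 rises to a double bond, and C8-C4 drops to a single bond.

Where the changed group sits: on none of the atoms whose bonds change. On the left it is attached to the quaternary carbon, which is bonded to C2 and carries a methyl group in both members; the methylene links that carbon to C3. On the right it is attached to the same carbon, next to C2, now one end of the diene; C3, the other end, is bonded to the methylene.

A difference of 1.0 kcal/mol or less is too close to call; above that, the lower reaction energy is the more negative or less positive one; the same structures, those optimised at B3LYP-D3(BJ)/def2-SVP, are used at both levels; gas phase and electronic energy are common to the four reaction energies; both reaction energies are defined alike: the difference between the separate, relaxed molecules of the two sides, with the left-hand side subtracted. For the reaction energy at M06-2X/def2-TZVP the calculation returns -4.7 kcal/mol for the phenyl member and -3.0 kcal/mol for the methyl member; the phenyl member's reaction energy is the lower of the two, by 1.7 kcal/mol. At ωB97M-V/def2-TZVP the reaction energy of the phenyl member is -3.1 kcal/mol and that of the methyl member -1.6 kcal/mol: a difference of 1.5 kcal/mol, and the phenyl member lies lower. Subtracting the phenyl member's reaction energy from the methyl member's gives the energy of a formal exchange: the methyl member's reaction forwards, the phenyl member's backwards. Between M06-2X/def2-TZVP and ωB97M-V/def2-TZVP the shifts in reaction energy are +1.6 kcal/mol for the phenyl member, +1.4 kcal/mol for the methyl member: the difference goes from +1.7 kcal/mol to +1.5 kcal/mol, a change of 0.2 kcal/mol. For this class the count runs over 115 pairs, which draw on 117 reactions: a reaction energy shifts by 1.5 kcal/mol in the median, a difference by 0.2 kcal/mol (sizes only); eight in ten differences change by 0.4 kcal/mol at most; a lower member can be named at M06-2X/def2-TZVP in 62 pairs: at ωB97M-V/def2-TZVP the same member is lower in 58, the other in none, and the call is too close in 4; this pair was itself counted for the class. If a pair is a new one of this class, take the difference as it stands at M06-2X/def2-TZVP and use that value at ωB97M-V/def2-TZVP: eight pairs out of ten stay within 0.4 kcal/mol; the ranking is kept in 58 of 62 ranked pairs; for a single reaction energy the median shift is 1.5 kcal/mol: at least twice a difference's 0.2 kcal/mol; agreement between the two settings is counted; the accuracy of either level is a separate matter. For this pair the rule is off by 0.2 kcal/mol, a miss within the 0.4 kcal/mol that covers eight pairs in ten; and the phenyl member keeps the lower reaction energy from M06-2X/def2-TZVP to ωB97M-V/def2-TZVP.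

How often such an estimate holds was counted on some computed cases of the class; for further cases it may hold less often.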